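How close did a forecast made from the structures alone come for this reaction, `CC(=O)[CH:1]([N:8]=[C:7]=O)[O:5]C>>CC(=O)/[CH:1]=[N:8]/[C:7](=O)[O:5]C`?

Let us begin with what the forecaster had in front of it: the two drawn structures, the bonds that change, the level, the medium and the question asked. It could see no number of the calculation, neither an energy nor a distance.

Now read the drawing with me. In the reactant, C1 carries the acetyl group, a hydrogen, the methoxy oxygen O5 and the nitrogen N8. N8 belongs to the isocyanate group, whose central carbon is C7. In the product, O5 sits on C7 and C1 is joined to N8 by a double bond. So the methoxy group has moved from C1 to C7. C7-O5 forms, C1-O5 breaks, C7-N8 drops to a single bond and C1-N8 rises to a double bond. The four atoms C1, N8, C7 and O5 make up the ring of the transition state.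

Here is the reasoning that came from this drawing. The forecaster reasoned that C7 would be a good electrophile and that O5 would be a reasonable nucleophile. It expected C1-O5 to be the harder part, because the acetyl group on C1 should disfavour any positive character building up there. The forecaster thought a ring of four atoms would leave both partial bonds long. It expected the nitrogen lone pair to be imperfectly aligned for the new double bond. It reasoned that the good electrophile should pull the barrier down, and that the ring and the acetyl group should push it up. The forecaster judged the barrier from the balance of these pulls.

The forecaster pictured O5 roughly midway in its transfer. It expected C1-O5 to be stretched past a normal single bond. It expected C7-O5 to be still long and a little shorter than C1-O5, because the electrophilic C7 should draw the oxygen in. The forecaster concluded that the transition state would be central, with both partial bonds near their midpoints.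

Now we can turn to the calculation. Along the reaction, the path has a single stage. Take the energy next, and a word on the convention: energies are given in electronic energy at B3LYP-D3(BJ)/def2-SVP in the gas phase, unless something else is named, and a barrier is counted from the minimum at the reactant end of the path. One functional gives a 50.3 kcal/mol barrier in electronic energy above the minimum at the reactant end of the path at M06-2X/def2-TZVP//B3LYP-D3(BJ)/def2-SVP in the gas phase. A second one gives a 46.1 kcal/mol barrier in electronic energy above the minimum at the reactant end of the path at ωB97M-V/def2-TZVP//B3LYP-D3(BJ)/def2-SVP in the gas phase. Then comes a 45.5 kcal/mol barrier in electronic energy above the minimum at the reactant end of the path at B3LYP-D3(BJ)/def2-SVP in the gas phase. The blind forecast of 32.0 kcal/mol for the barrier in electronic energy above the minimum at the reactant end of the path at B3LYP-D3(BJ)/def2-SVP in the gas phase lies 13.5 kcal/mol under the calculated value. The step as a whole comes to a -0.4 kcal/mol reaction energy in electronic energy between the minima at the two ends of the path at B3LYP-D3(BJ)/def2-SVP in the gas phase.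

Now look at the two bonds to O5, starting with the one that breaks. On the reactant side the optimised structure has C1-O5 measuring 1.39 Å at the reactant end of the path. The saddle point then shows C1-O5 measuring 1.87 Å at the transition state. The forecast of 1.95 Å for C1-O5 is 0.08 Å longer than the calculated value and counts as a hit.

The bond that forms can be read the same way. On the product side stands C7-O5 measuring 1.34 Å at the product end of the path. At the saddle point the calculation has C7-O5 measuring 1.61 Å at the transition state. The forecast of 1.85 Å for C7-O5 is 0.24 Å longer than the calculated value.

That leaves the last question: how far have the bonds come by the saddle point? For this we need a convention of its own: the bond orders are of Wiberg's kind, in the IAO basis and the charges are IAO charges. The two bonds to O5 appear as C7-O5 with a bond order of 0.64 at the transition state and C1-O5 with a bond order of 0.46. The two bonds between N8 and its carbons appear as C7-N8 with a bond order of 1.38 and C1-N8 with a bond order of 1.33. Expressed as progress, C7-O5 has made 58% of its change in bond order, and C1-O5 has made 54% of its change in bond order. On average the two forming and breaking bonds stand at 56% of their change in bond order, and the calculation adds a synchronicity of 0.96 at the transition state. The blind forecast that the transition state would be central holds: the transition state is central.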